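Which bonds have to be made and broken in `O=[C:8]=[C:5](Cl)Cl.CN(C)C(=O)[C:4]#[CH:3]>>CN(C)C(=O)[C:4]1=[CH:3][C:8](=O)[C:5]1(Cl)Cl`, and how high is the barrier of this step?

Two bonds have to be made, C5-C4 and C8-C3, and two multiple bonds are given up in part: C5-C8 drops to a single bond, and C3-C4, drawn triple, drops to a double bond. The step drawn here, read from left to right, is a [2+2] cycloaddition of a ketene with an alkyne to a cyclobutenone.

Take the ketene first. C8 is its central carbon, double-bonded to oxygen and to C5, and C5 carries two chlorine atoms. In the alkyne, C3 is the end carbon and carries one hydrogen, while C4 carries the dimethylamide group through that group's carbonyl carbon. The product holds a new four-membered ring of C4, C3, C8 and C5: C8 is now a ring ketone carbon between C3 and C5, and C5, with its two chlorine atoms, is bonded to C8 and C4.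

Barriers from the separated molecules, in electronic energy, in the gas phase, on geometries optimised at B3LYP-D3(BJ)/def2-SVP. The barrier of this step: 17.7 kcal/mol at B3LYP/def2-SVP; 9.6 kcal/mol at B3LYP-D3(BJ)/def2-SVP; the move, -8.1 kcal/mol. That move has a median of -6.8 kcal/mol in its class (102 steps computed alike) and runs from -9.3 kcal/mol to -4.7 kcal/mol in eight of ten: this step lies inside that span. The B3LYP-D3(BJ)/def2-SVP barrier of a next step computed alike is estimated from its B3LYP/def2-SVP barrier by adding the class's median, and 2.5 kcal/mol is the allowance: for eight of ten or more of the counted steps the allowance was enough. Taken as it is, this step's barrier at B3LYP/def2-SVP misses the one at B3LYP-D3(BJ)/def2-SVP by 8.1 kcal/mol; the sum with the median is 10.9 kcal/mol, 1.3 kcal/mol the distance left: within the allowance. The 102 steps counted do not include this step.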